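`CC(=O)[C:4](=[O:3])[CH2:2][SiH:6](C)C>>CC(=O)[C:4]([O:3][SiH:6](C)C)=[CH2:2]`

`C[SiH:6](C)[CH2:2][CH:4]=[O:3]>>C[SiH:6](C)[O:3][CH:4]=[CH2:2]`

Read from left to right, both reactions drawn here are of one class: each is a 1,3-shift of a silyl group from carbon to oxygen.

The acetyl member and the hydrogen member share one reacting framework: a dimethylsilyl group, with silicon Si6 bearing two methyl groups and one hydrogen, stands on the methylene carbon C2, and C2 is bonded to the carbonyl carbon C4, whose oxygen is O3. In both reactions the Si6-O3 bond forms and the Si6-C2 bond breaks, while C2-C4 rises to a double bond and C4-O3 drops to a single bond. The one group that is changed stands on C4: an acetyl group in the acetyl member, whose reactant is a diketone, and a hydrogen atom in the hydrogen member, whose reactant is an aldehyde. C4 gains and loses no neighbour, and it is bonded directly to C2, which loses Si6, and to O3, which gains it. Each product is a silyl enol ether with a terminal methylene at C2 and the varied group still on C4.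

The zero of both barriers is the reactant at its lowest located minimum; one set of geometries, from the gas phase, serves both media; the barriers are told in electronic energy, all of them at B3LYP-D3(BJ)/def2-SVP; no lower barrier is named where the two lie within 1.0 kcal/mol. The acetyl member's barrier stands at 36.6 kcal/mol and the hydrogen member's at 35.0 kcal/mol in the gas phase; between the two lies a gap of 1.6 kcal/mol, the hydrogen member being the lower. For the acetyl member the barrier in a conductor-like polarizable continuum model of acetonitrile is 37.2 kcal/mol, for the hydrogen member it is 36.0 kcal/mol; between the two lies a gap of 1.2 kcal/mol, the hydrogen member being the lower. The barriers move by +0.6 kcal/mol for the acetyl member and by +1.0 kcal/mol for the hydrogen member between the gas phase and the conductor-like model of acetonitrile; the hydrogen member's barrier less the acetyl member's makes a gap of -1.6 kcal/mol before the change and of -1.2 kcal/mol after, a move of 0.4 kcal/mol. Among 196 counted pairs that 185 reactions of the class form, the same change of medium moves a barrier by 0.8 kcal/mol in the median and a pair's gap by 0.5 kcal/mol, sizes without sign; eight of ten gaps move by 0.9 kcal/mol or less; the order that is called in the gas phase, in 127 pairs, stands in the conductor-like model of acetonitrile in 114, is turned round in none and is too close to call in 13; this pair is among those counted. Turning to a further pair of the class, the gap in the gas phase stands for the gap in the conductor-like model of acetonitrile, give or take 0.9 kcal/mol in eight cases of ten; a barrier by itself moves by 0.8 kcal/mol in the median, more than a gap (0.5 kcal/mol) but less than twice as far; none of these numbers says how accurate the continuum model is. This pair's gap moves by 0.4 kcal/mol, within the 0.9 kcal/mol that eight of ten keep; the order of the two holds, with the hydrogen member the lower in the gas phase as in the conductor-like model of acetonitrile.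

How often such an estimate holds was counted on some computed cases of the class; for further cases it may hold less often.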